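In `[O:2]=[CH:5]C(O)[CH2:4][CH2:6][OH:8]` the aldehyde carbon C5, double-bonded to O2, is attached to a carbon that bears a hydroxyl group; that carbon also carries the methylene carbon C4, which is joined to a second methylene carbon, C6, and C6 closes the chain with the hydroxyl oxygen O8 and its hydrogen H8. With its reacting atoms labelled, the step is drawn as `OC([CH:5]=[O:2])[CH2:4][CH2:6][OH:8]>>OC1[CH:5]([OH:2])[CH2:4]1.[O:8]=[CH2:6]`. The bonds that change in this step: a carbon-carbon bond forms, a hydrogen-oxygen bond forms, a carbon-carbon bond breaks, a hydrogen-oxygen bond breaks, a carbon-oxygen single bond becomes a double bond and a carbon-oxygen double bond becomes a single bond; the members of its class, steps that start from one molecule, drawn from two public data sets and recomputed here, share this pattern. For the class it counts which bonds change and which of them share an atom, nothing else in the molecule; no member has more than 10 non-hydrogen atoms. At the saddle point the reacting atoms C4, C5, O2, H8, O8 and C6 form a ring of six atoms. The C6-C4 bond breaks, and the C4-C5 bond forms at the same methylene carbon. The O8-H8 bond breaks, and the O2-H8 bond forms at the former aldehyde oxygen. The C5-O2 bond drops to a single bond. The C6-O8 bond rises to a double bond. C6 and O8 make up the formaldehyde `[CH2:6]=[O:8]`. New in `OC1[CH2:4][CH:5]1[OH:2]` is a three-membered carbon ring; C5 now bears a hydroxyl group made of O2 and the former H8, and C4 stands in the ring as a methylene carbon. Electronic energies in the gas phase, barriers from the minimum at the reactant end of the path; both levels on geometries from B3LYP-D3(BJ)/def2-SVP. The barrier of this step: 62.6 kcal/mol at M06-2X/def2-TZVP; 64.9 kcal/mol at ωB97M-V/def2-TZVP; the move, +2.3 kcal/mol. Over 178 steps of the class, computed alike, that change has a median of +0.4 kcal/mol; its middle eight tenths run from -0.5 kcal/mol to +2.2 kcal/mol: this step lies over the upper end of that span. In the median the class hardly moves, by +0.4 kcal/mol: what matters is the allowance; what carries over to a next step computed alike is the barrier at M06-2X/def2-TZVP plus the class's median, with an allowance of 1.8 kcal/mol, as an estimate of the barrier at ωB97M-V/def2-TZVP: in the class itself that held for eight of ten or more of the steps. Left as it stands, this step's 62.6 kcal/mol at M06-2X/def2-TZVP lies 2.3 kcal/mol from its barrier at ωB97M-V/def2-TZVP; adding the median gives 63.0 kcal/mol and leaves 1.9 kcal/mol: outside the allowance. This step belongs to the 178 steps counted.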